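What happens to the barrier of `C=C/[CH:6]=[N+:5](\C)[CH2-:2].C/[CH:9]=[CH:4]/CC#N>>C=C[C@@H:6]1[N:5](C)[CH2:2][C@H:9](C)[C@H:4]1CC#N`, and what at the transition state goes with it, when the vinyl group on C6 gives way to an ethyl group?

The ethyl member starts from `CC/[CH:6]=[N+:5](\C)[CH2-:2]` in place of `C=C/[CH:6]=[N+:5](\C)[CH2-:2]`, and both meet the same alkene, `C/[CH:9]=[CH:4]/CC#N`, with its methyl group on C9 and its cyanomethyl group on C4. The changed group sits directly on C6, an atom that gains a bond. In both members C6-C4 and C2-C9 form, while C6-N5 drops to a single bond and C4-C9 drops to a single bond. The product ring, drawn as `C=C[C@H:6]1[C@H:4](CC#N)[C@@H:9](C)[CH2:2][N:5]1C` for the vinyl member and `CC[C@H:6]1[C@H:4](CC#N)[C@@H:9](C)[CH2:2][N:5]1C` for the ethyl member, holds five atoms: C6, N5, C2, C9 and C4. Three things stand open. Does the barrier move, and in which direction? How far has each new bond come at the transition state? What charge do the carbon ends C6 and C2 carry there?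

Start with the energy. For all that comes, unless the sentence names something else, read every energy as electronic energy at ωB97M-V/def2-TZVP on geometries from B3LYP-D3(BJ)/def2-SVP in the gas phase and every barrier as measured from the separated molecules. In the calculation, from the vinyl member to the ethyl member the barrier in electronic energy above the separated molecules at ωB97M-V/def2-TZVP//B3LYP-D3(BJ)/def2-SVP in the gas phase goes down by 2.2 kcal/mol, from -1.4 kcal/mol to -3.6 kcal/mol.

Now to the two transition states. Here charges are IAO charges and bond orders are Wiberg bond orders in the IAO basis, at B3LYP-D3(BJ)/def2-SVP. As for the place on the path, the transition state is early in both members. How far have C6-C4 and C2-C9 come by then? The mean share of their change in bond order that the two forming bonds have made at the transition state of the vinyl member, 26%, is larger than that at the transition state of the ethyl member, 18%. Does one of them stand further along than the other in the ethyl member? In that member, C2-C9 and C6-C4 are about equally far along at the transition state of the ethyl member. How evenly do the two change in each member? The synchronicity at the transition state of the ethyl member, 0.94, is larger than that at the transition state of the vinyl member, 0.84.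

Where does the step end? Both members close the ring, and the reaction energy in electronic energy between the separate, relaxed molecules of the two sides at ωB97M-V/def2-TZVP//B3LYP-D3(BJ)/def2-SVP in the gas phase for the ethyl member, -78.8 kcal/mol, is lower than that for the vinyl member, -70.8 kcal/mol. For a second pair of barriers, the barrier in electronic energy above the separated molecules at B3LYP-D3(BJ)/def2-SVP in the gas phase for the ethyl member, -6.7 kcal/mol, is lower than that for the vinyl member, -4.4 kcal/mol.

Last come the charges on the reacting carbons. C6 carries the changed group, and at that atom the charge on C6 at the transition state of the ethyl member, -0.15 e, is more negative than that at the transition state of the vinyl member, -0.12 e. On the alkene side, the two members are about the same in the charge on C4 and the charge on C9, all at the transition state. At C2, the other end of the dipole across N5, the charge on C2 at the transition state of the vinyl member, -0.25 e, is more positive than that at the transition state of the ethyl member, -0.31 e.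

Which charge goes with the barrier in this pair?

In this pair the lower barrier in electronic energy above the separated molecules at ωB97M-V/def2-TZVP//B3LYP-D3(BJ)/def2-SVP in the gas phase goes with the more negative charge on C2 at the transition state.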